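`C/[N+:4]([CH2-:6])=[CH:5]/C#N.C[C:8]#[C:1]C=O`

The bonds to be made are C5-C1 and C6-C8, and the bond that drops to a double bond is C1-C8: `C/[N+:4]([CH2-:6])=[CH:5]/C#N.C[C:8]#[C:1]C=O>>C[N:4]1[CH2:6][C:8](C)=[C:1](C=O)[C@@H:5]1C#N`. As drawn, from left to right, this step is a 1,3-dipolar cycloaddition of an azomethine ylide to an alkyne. The ylide `[CH2-:6]/[N+:4](C)=[CH:5]\C#N` is a unit of three atoms in a row. C6 is a methylene end with a formal negative charge, N4 bears a formal positive charge and a methyl group, and C5 is joined to N4 by a double bond. C5 carries one hydrogen and a cyano group. The alkyne `C[C:8]#[C:1]C=O` has C8 and C1 joined by a triple bond. C8 carries a methyl group and C1 a formyl group, so each alkyne carbon bears one substituent and neither bears a hydrogen. The two ends of the ylide, C5 and C6, are the atoms that take up the alkyne. C5 meets C1, so the carbon with the cyano group comes to stand next to the carbon with the formyl group. C6 meets C8, so the methylene carbon comes to stand next to the carbon with the methyl group. The product `C[C:8]1=[C:1](C=O)[C@H:5](C#N)[N:4](C)[CH2:6]1` contains a five-membered ring of one nitrogen and four carbons. Starting from N4, the ring runs through C6, C8, C1 and C5 and back to N4. Three of these ring atoms, N4, C5 and C6, come from the ylide, and two, C8 and C1, come from the alkyne. In the product N4 is a neutral nitrogen with its methyl group and single bonds to C5 and C6, and the formal charges of the ylide are gone. C6 is a ring methylene group. C8 and C1 are linked by the one double bond of the ring, with the methyl group on C8 and the formyl group on C1 still in place. C5 keeps its hydrogen and its cyano group, stands between N4 and C1, and is a stereocentre, drawn in one configuration. The cyano group and the formyl group are drawn alike on both sides of the reaction. Two molecules become one, and every atom of the reactants is found in the product. At B3LYP-D3(BJ)/def2-SVP in the gas phase: electronic energies, counted from the complex of the two partners; a bond's progress is the share made of its change in Wiberg bond order between the path's two ends. 7.7 kcal/mol is the barrier, -62.3 kcal/mol the reaction energy. The saddle point in numbers: C5-C1 2.71 Å (bond order 0.12) and C6-C8 2.17 Å (bond order 0.34). At the saddle point the two forming bonds have come 23% of their way on the mean; its class, 123 steps computed alike, has a median of 21%, with eight of ten from 15% to 23%: this step lies at the upper edge of that span, within a point of its end. These steps split at their median reaction energy, -67.2 kcal/mol: the more downhill half has its saddle points at a median of 19%, the other half at 22%: in this class the bonds have come less far at the saddle points of the more downhill steps; this step is of the less downhill half. Over 87 classes computed alike the classes' saddle points lie at a median of 27% in the most downhill third of the classes, by their median reaction energies (-107.9 kcal/mol to -31.5 kcal/mol), of 39% in the middle third and of 51% in the third at the uphill end (-9.5 kcal/mol to +39.7 kcal/mol); this step's class, at -67.2 kcal/mol, stands in the first third; for related steps textbooks know this direction, the more downhill the earlier the saddle point, as the Hammond postulate. A next step of this step's class has 6 points to allow for around the class's median: eight of ten or more of its steps keep within that; less far the more downhill that next step is.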